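The reaction as drawn is `C/[N:1]=[CH:3]/[CH:4]=[C:6](/c1c(F)c(F)c(F)c(F)c1F)[O:7][C:9](C)=O>>C[N:1](/[CH:3]=[CH:4]\[C:6](c1c(F)c(F)c(F)c(F)c1F)=[O:7])[C:9](C)=O`, with an acetyl group on O7 and a methyl group on N1, at the two ends of the chain N1, C3, C4, C6, O7.

As drawn, from left to right, this step is a 1,5-shift of an acyl group from oxygen to nitrogen.

The reactant is an imine at one end and an enol acetate at the other. N1 carries a double bond to C3, which bears one hydrogen. A single bond joins C3 to C4, which also bears one hydrogen, and C4 is doubly bonded to C6. C6 has O7 and a pentafluorophenyl ring as its other partners; the five ring carbons beyond the point of attachment each bear fluorine. O7 links C6 to C9, the carbonyl carbon of the acetyl group. Across the C4-C6 double bond, C3 and O7 stand cis as drawn. C9 passes from O7 to N1: the O7-C9 bond breaks and the N1-C9 bond forms. Along the chain, N1-C3 drops to a single bond and C4-C6 drops to a single bond, while C3-C4 rises to a double bond and C6-O7 rises to a double bond. In the product, N1 is an amide nitrogen bearing the methyl group, the acetyl group and C3. C6 is a ketone carbon bearing the pentafluorophenyl ring, and N1 and C6 stand cis across the C3-C4 double bond.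

Every barrier here is an electronic energy at B3LYP-D3(BJ)/def2-SVP; nothing was optimised in a solvent model: the gas-phase geometries are kept, and the energy in such a model is computed on them as they are; as its zero a barrier has the reactant at its lowest located minimum. This step has a barrier of 10.9 kcal/mol in the gas phase and one of 9.8 kcal/mol in a conductor-like polarizable continuum model of toluene: a change of -1.1 kcal/mol. Among the steps counted for the class, 155 in all, the median shift of the barrier is -0.9 kcal/mol; eight of ten lie between -1.5 kcal/mol and -0.2 kcal/mol; this step belongs to those counted and lies within that span. For a further step that belongs to this class, the barrier in the gas phase less 0.9 kcal/mol serves as the estimate of the one in the conductor-like model of toluene; that estimate has a margin of 0.7 kcal/mol, the span's greatest distance from the median; the margin speaks of the shift alone and leaves open whether the continuum model is right; more than half of the median shift is margin here (0.7 kcal/mol of 0.9 kcal/mol): the direction carries to a further step, the size much less so. On the present step 10.9 kcal/mol less 0.9 kcal/mol comes out at 10.0 kcal/mol, beside 9.8 kcal/mol computed in the conductor-like model of toluene, and that leaves 0.2 kcal/mol, inside the margin; with nothing taken off the gap would be 1.1 kcal/mol.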